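I start with the drawings. The methyl member is `C/[C:6](N)=[C:4](C)\[CH:8]=[CH:5]/N` and the hydrogen member is `C[C:4](/[CH:8]=[CH:5]\N)=[CH:6]\N`. Both are chains of four reacting carbons, C6, C4, C8 and C5. An amino group sits on C5 and another on C6. A methyl group sits on C4. The one change is the second group on C6: a methyl group here, a hydrogen there.

What must happen? C6-C5 forms and closes a four-membered ring. C6-C4 drops to a single bond. C4-C8 rises to a double bond. C8-C5 drops to a single bond. The varied group stands on an atom that gains a bond.

Before any number, I retell a forecast made from the structures alone. The forecaster reasoned that the extra methyl group stabilises the double bond at C6 in the open chain. It reasoned that this help would fade as C6 turns tetrahedral. The forecaster argued that a ring corner with both a methyl and an amino group, next to the methyl-bearing C4, should be the costlier one to build. The forecaster judged that any help to closure from geminal substitution would not outweigh this. It thought that the amino groups would cancel between the pair. The forecaster expected the hydrogen member to have the lower barrier, with a gap to the methyl member.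

I fix my conventions: the level is ωB97M-V/def2-TZVP//B3LYP-D3(BJ)/def2-SVP in the gas phase and the energies are given in electronic energy, unless something else is named; a barrier is counted from the minimum at the reactant end of the path. On the ranking, the blind forecast that the hydrogen member would have the lower barrier holds: the barrier in electronic energy above the minimum at the reactant end of the path at ωB97M-V/def2-TZVP//B3LYP-D3(BJ)/def2-SVP in the gas phase for the methyl member, 47.7 kcal/mol, is higher than that for the hydrogen member, 43.8 kcal/mol. In the calculation, the barrier in electronic energy above the minimum at the reactant end of the path at ωB97M-V/def2-TZVP//B3LYP-D3(BJ)/def2-SVP in the gas phase of the methyl member lies 3.9 kcal/mol above that of the hydrogen member. The blind forecast of 1.5 kcal/mol for the gap by which the hydrogen member would lie below the other, both barriers taken in electronic energy above the minimum at the reactant end of the path at ωB97M-V/def2-TZVP//B3LYP-D3(BJ)/def2-SVP in the gas phase, came out 2.4 kcal/mol too small.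

Now I look at the two transition states. One convention again: the charges are IAO charges and the bond orders are of Wiberg's kind, in the IAO basis, at B3LYP-D3(BJ)/def2-SVP. The group stands on C6. I ask about C6 and its new bond. For the charge, the charge on C6 at the transition state of the methyl member, 0.11 e, is more positive than that at the transition state of the hydrogen member, -0.05 e. For the rest, the two members are about the same in the share of its change in bond order that C6-C5 has made and the charge on C5, all at the transition state. As to the place on the path, the transition state is central in both members. I go on to where the step ends: the reaction energy in electronic energy between the minima at the two ends of the path at ωB97M-V/def2-TZVP//B3LYP-D3(BJ)/def2-SVP in the gas phase for the hydrogen member, 11.6 kcal/mol, and that for the methyl member, 11.7 kcal/mol, are about the same. I finish at the geometry's own level. The methyl member has a barrier for the methyl member of 46.1 kcal/mol in electronic energy above the minimum at the reactant end of the path at B3LYP-D3(BJ)/def2-SVP in the gas phase. The hydrogen member has a barrier for the hydrogen member of 43.5 kcal/mol in electronic energy above the minimum at the reactant end of the path at B3LYP-D3(BJ)/def2-SVP in the gas phase.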